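`[CH2:6]=[CH2:5].Fc1ccc([C:10](=[O:4])[O:1][OH:9])cc1>>[CH2:6]1[CH2:5][O:9]1.Fc1ccc([C:10]([OH:4])=[O:1])cc1`

`[CH2:6]=[CH2:5].C1CCC([C:10](=[O:4])[O:1][OH:9])C1>>[CH2:6]1[CH2:5][O:9]1.C1CCC([C:10]([OH:4])=[O:1])C1`

The pair shown is made of two reactions of a single class: from left to right as drawn, an epoxidation of an alkene by a peracid (the Prilezhaev reaction) each time.

Only one thing differs between the two structures: the 4-fluorophenyl member has a 4-fluorophenyl ring on C10 where the cyclopentyl member has a cyclopentyl ring. Left-hand side, both members: the alkene, C5 double-bonded to C6, and the peracid, in which C10 carries O4 as its carbonyl oxygen and O1 as a single-bonded oxygen, with O1 joined to O9 and O9 to H9. Right-hand side, both members: the epoxide, a ring of C5, C6 and O9, and the carboxylic acid, with the former H9 on O4. Three bonds are new on the right: C6-O9, C5-O9 and H9-O4. O9-H9 and O9-O1 break. C6-C5 drops to a single bond, O1-C10 rises to a double bond, and C10-O4 drops to a single bond. Worth keeping straight for later: the changed group is attached to C10 on both sides, directly on an atom whose bonds change. O9, C5 and C6 are further off, and the group ends up in the acid, with the epoxide free of it.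

Structures are not part of the comparison: reactants and products are those optimised at B3LYP-D3(BJ)/def2-SVP for both levels; what is compared throughout is the electronic reaction energy in the gas phase; a reaction energy is, for both members, the difference between the separate, relaxed molecules of the two sides, left-hand side subtracted from right-hand side; lower means more negative or less positive, and a lower member is named only where the two differ by more than 1.0 kcal/mol.

At M06-2X/def2-TZVP the reaction energy of the 4-fluorophenyl member is -52.8 kcal/mol and that of the cyclopentyl member -51.6 kcal/mol; the two differ by 1.2 kcal/mol, with the 4-fluorophenyl member the lower.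

The 4-fluorophenyl member has a reaction energy of -48.7 kcal/mol at ωB97M-V/def2-TZVP, the cyclopentyl member one of -47.4 kcal/mol; the difference comes to 1.3 kcal/mol, and the lower value belongs to the 4-fluorophenyl member.

The cyclopentyl member's reaction energy less the 4-fluorophenyl member's equals the energy of an exchange on paper, in which the cyclopentyl member's reaction runs forwards and the 4-fluorophenyl member's backwards.

The 4-fluorophenyl member's reaction energy shifts by +4.1 kcal/mol between M06-2X/def2-TZVP and ωB97M-V/def2-TZVP; the cyclopentyl member's shifts by +4.2 kcal/mol; the difference reads +1.2 kcal/mol at M06-2X/def2-TZVP and +1.3 kcal/mol at ωB97M-V/def2-TZVP and so changes by 0.1 kcal/mol.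

From 412 reactions of this class 570 pairs were formed and counted: a reaction energy shifts by 3.1 kcal/mol in the median, a difference by 0.1 kcal/mol (sizes only); eight in ten differences change by 0.4 kcal/mol at most; of 315 pairs with a lower member at M06-2X/def2-TZVP, that member is still the lower at ωB97M-V/def2-TZVP in 292, the other one in none, and the call is too close in 23; this pair is part of that count.

On a further pair from this class, the difference at M06-2X/def2-TZVP is kept as the estimate at ωB97M-V/def2-TZVP, with 0.4 kcal/mol either way covering eight cases out of ten; the lower member stays the lower in 292 of 315 pairs that can be ranked; for a single reaction energy the median shift is 3.1 kcal/mol, two times the difference's 0.1 kcal/mol or more; the counts compare one setting with the other and give no verdict on either level.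

For this pair the rule is off by 0.1 kcal/mol, a miss within the 0.4 kcal/mol that covers eight pairs in ten; the 4-fluorophenyl member stays the lower member, at M06-2X/def2-TZVP and at ωB97M-V/def2-TZVP.

How often such an estimate holds was counted on some computed cases of the class; for further cases it may hold less often.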